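Which bonds have to be made, and which have to lose order, in `[CH2:8]=[S+:2][O-:4].CCOC(=O)[C:7]#[CH:1]>>CCOC(=O)[C:7]1=[CH:1][CH2:8][S:2][O:4]1`?

As drawn, from left to right, this step is a 1,3-dipolar cycloaddition of a sulfine (a thiocarbonyl oxide) to an alkyne.

Two bonds have to be made: C8-C1 and O4-C7. Among the drawn bonds, C8-S2 drops to a single bond, and C1-C7, a triple bond in the alkyne, ends as a double bond.

Take each partner in turn. The sulfine `[CH2:8]=[S+:2][O-:4]` is a chain of three heavy atoms. C8 is a methylene end with two hydrogens, double-bonded to S2. S2 bears a formal positive charge and a single bond to O4, and O4 bears a formal negative charge. The two outer atoms of this chain, C8 and O4, are the ones that take up new bonds, and S2, in the middle, takes up none.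

The alkyne `CCOC(=O)[C:7]#[CH:1]` offers its two triple-bonded carbons. C1 is the terminal carbon and carries one hydrogen. C7 carries the ester group, an ethyl ester joined through its carbonyl carbon. The pairing is C8 with C1 and O4 with C7: the methylene end meets the hydrogen-bearing carbon, and the oxygen meets the ester-bearing carbon. At the saddle point the reacting atoms form a ring of five atoms.

The product `CCOC(=O)[C:7]1=[CH:1][CH2:8][S:2][O:4]1` holds a new five-membered ring, running C7, C1, C8, S2, O4. C7 now bears the ester group and O4, C1 keeps its hydrogen, and S2 has single bonds to C8 and O4, with the formal charges gone.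

Barriers from the separated molecules, in electronic energy, in the gas phase, on geometries optimised at B3LYP-D3(BJ)/def2-SVP.

This step's barrier is 18.5 kcal/mol at M06-2X/def2-TZVP and 19.0 kcal/mol at ωB97M-V/def2-TZVP: it moves by +0.5 kcal/mol.

Its class, 511 steps computed alike, has a median of -0.5 kcal/mol for that change, with eight of ten from -1.1 kcal/mol to +0.2 kcal/mol: this step lies over the upper end of that span.

The class's median move, -0.5 kcal/mol, is small: what counts on a next step of this class computed alike is the allowance: the barrier at M06-2X/def2-TZVP with the median added came within 0.7 kcal/mol of the barrier at ωB97M-V/def2-TZVP in eight of ten or more of these steps.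

This step's own sum, 18.0 kcal/mol, misses its barrier at ωB97M-V/def2-TZVP by 1.0 kcal/mol: more than the allowance.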